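Start with the drawing, and you have the whole step in front of you: `CO[c:5]1[cH:1][cH:2]o[cH:8]1.C/[N:3]=[CH:9]/c1cccnc1>>CO[C:5]1=[CH:1][C@H:2]2O[C@@H:8]1[N:3](C)[C@@H:9]2c1cccnc1`. What stands on the reacting atoms? In the five-membered ring, a methoxy group stands on C5, and C5 is bonded to C8, which places the group right next to one reacting carbon. C2, the other reacting carbon of that ring, carries a hydrogen, and C2 and C8 are both bonded to the ring oxygen. In the other molecule, N3 carries a methyl group and C9 carries a pyridine ring. Which bonds must change? Two bonds form, C2-C9 and C8-N3. C9-N3 drops to a single bond, C1-C5 gains double-bond character, and C2-C1 and C5-C8 drop to single bonds.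

The step drawn here, read from left to right, is a hetero-Diels-Alder reaction of a diene with a heterodienophile.

The saddle point and the minima on both sides were optimised at B3LYP-D3(BJ)/def2-SVP in the gas phase; every other level you meet here is a single point on those geometries. At that saddle point the reacting atoms form a ring of six atoms, and the shape is exo.

So what is open? How high is the barrier at the geometry's own level? How far does that number shift at each other level? And what does the reaction energy come to? Before any energy, fix the convention: unless something else is named, an energy here is an electronic energy at B3LYP-D3(BJ)/def2-SVP in the gas phase and a barrier is counted from the separated molecules.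

Shifts first, then, one level name after another. In the calculation, from B3LYP-D3(BJ)/def2-SVP to B3LYP/6-31G(d)//B3LYP-D3(BJ)/def2-SVP the barrier, counted from the separated molecules, rises by 10.1 kcal/mol; both barriers are in electronic energy in the gas phase. Now the next level along: from B3LYP-D3(BJ)/def2-SVP to B3LYP-D3(BJ)/def2-TZVP//B3LYP-D3(BJ)/def2-SVP the barrier, counted from the separated molecules, rises by 4.6 kcal/mol; both barriers are in electronic energy in the gas phase. Turn to the next name, and you find that from B3LYP-D3(BJ)/def2-SVP to M06-2X/def2-TZVP//B3LYP-D3(BJ)/def2-SVP the barrier, counted from the separated molecules, rises by 3.5 kcal/mol; both barriers are in electronic energy in the gas phase. One more name, on the same geometries: from B3LYP-D3(BJ)/def2-SVP to PBE0-D3(BJ)/def2-TZVP//B3LYP-D3(BJ)/def2-SVP the barrier, counted from the separated molecules, moves by 0.2 kcal/mol: the two values count as about the same; both barriers are in electronic energy in the gas phase. And the last level? From B3LYP-D3(BJ)/def2-SVP to ωB97M-V/def2-TZVP//B3LYP-D3(BJ)/def2-SVP the barrier, counted from the separated molecules, rises by 3.3 kcal/mol; both barriers are in electronic energy in the gas phase.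

What about the barriers themselves, in the same order of levels? As computed, keeping the structures of the saddle point and of the minima on both sides as B3LYP-D3(BJ)/def2-SVP gave them, the barrier in electronic energy above the separated molecules in the gas phase is 22.3 kcal/mol at B3LYP-D3(BJ)/def2-SVP, 32.4 kcal/mol at B3LYP/6-31G(d), 26.9 kcal/mol at B3LYP-D3(BJ)/def2-TZVP, 25.8 kcal/mol at M06-2X/def2-TZVP, 22.1 kcal/mol at PBE0-D3(BJ)/def2-TZVP and 25.6 kcal/mol at ωB97M-V/def2-TZVP.

Now the reaction energies, taken in the same order of levels. You start from a reaction energy that comes to -3.3 kcal/mol in electronic energy between the separate, relaxed molecules of the two sides at B3LYP-D3(BJ)/def2-SVP in the gas phase. The next level gives a reaction energy that comes to 5.6 kcal/mol in electronic energy between the separate, relaxed molecules of the two sides at B3LYP/6-31G(d)//B3LYP-D3(BJ)/def2-SVP in the gas phase, and the one after it gives a reaction energy that comes to 2.1 kcal/mol in electronic energy between the separate, relaxed molecules of the two sides at B3LYP-D3(BJ)/def2-TZVP//B3LYP-D3(BJ)/def2-SVP in the gas phase. Then you have a reaction energy that comes to -4.3 kcal/mol in electronic energy between the separate, relaxed molecules of the two sides at M06-2X/def2-TZVP//B3LYP-D3(BJ)/def2-SVP in the gas phase, and next to it a reaction energy that comes to -8.2 kcal/mol in electronic energy between the separate, relaxed molecules of the two sides at PBE0-D3(BJ)/def2-TZVP//B3LYP-D3(BJ)/def2-SVP in the gas phase. The final level gives a reaction energy that comes to -7.6 kcal/mol in electronic energy between the separate, relaxed molecules of the two sides at ωB97M-V/def2-TZVP//B3LYP-D3(BJ)/def2-SVP in the gas phase.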